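Here is the reaction as drawn: `CS(=O)(=O)[N:1]=[N+:7]=[N-:8].CO[C:9]#[CH:6]>>CO[c:9]1[n:8][n:7][n:1](S(C)(=O)=O)[cH:6]1`. Start with what hangs on the atoms that react. The azide `CS(=O)(=O)[N:1]=[N+:7]=[N-:8]` carries a methylsulfonyl group on N1, and N8 at the other end of the nitrogen chain has no group at all. The alkyne `[CH:6]#[C:9]OC` carries a methoxy group on C9, and C6 has a hydrogen. Each end of the azide chain has to meet one end of the triple bond: N1-C6 forms on one side and N8-C9 forms on the other. That puts the nitrogen with the sulfonyl group on the carbon with the hydrogen, and the bare nitrogen on the carbon with the methoxy group. Two bonds form, and the product `CO[c:9]1[cH:6][n:1](S(C)(=O)=O)[n:7][n:8]1` is a five-membered ring of three nitrogens and two carbons, with the methylsulfonyl group on N1 and the methoxy group on C9. The step drawn here, read from left to right, is a 1,3-dipolar cycloaddition of an azide to an alkyne.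

Someone who makes molecules wants a few plain figures from this. How much energy must go in to bring the two molecules to the saddle point? How much comes out by the time the ring is made? And how far apart do those figures land when the level changes?

The saddle point and the minima on both sides were optimised once, at B3LYP-D3(BJ)/def2-SVP, and every other level here is a single point on those geometries. Here the level is B3LYP-D3(BJ)/def2-SVP in the gas phase, energies are told in electronic energy and a barrier is measured from the separated molecules, save where something else is named. Reaching the saddle point costs a 15.4 kcal/mol barrier in electronic energy above the separated molecules at B3LYP-D3(BJ)/def2-SVP in the gas phase. The full change from left to right comes to a -75.5 kcal/mol reaction energy in electronic energy between the separate, relaxed molecules of the two sides at B3LYP-D3(BJ)/def2-SVP in the gas phase. Each shift below is counted from that barrier.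

Now the single points, taken one name after another. The first brings a 20.0 kcal/mol barrier in electronic energy above the separated molecules at B3LYP/6-31G(d)//B3LYP-D3(BJ)/def2-SVP in the gas phase. For the whole reaction, the calculation has a -71.1 kcal/mol reaction energy in electronic energy between the separate, relaxed molecules of the two sides at B3LYP/6-31G(d)//B3LYP-D3(BJ)/def2-SVP in the gas phase. From B3LYP-D3(BJ)/def2-SVP to B3LYP/6-31G(d)//B3LYP-D3(BJ)/def2-SVP the barrier, counted from the separated molecules, rises by 4.6 kcal/mol; both barriers are in electronic energy in the gas phase.

Next comes a 20.2 kcal/mol barrier in electronic energy above the separated molecules at M06-2X/6-31G(d)//B3LYP-D3(BJ)/def2-SVP in the gas phase. Beside it stands a -79.5 kcal/mol reaction energy in electronic energy between the separate, relaxed molecules of the two sides at M06-2X/6-31G(d)//B3LYP-D3(BJ)/def2-SVP in the gas phase. From B3LYP-D3(BJ)/def2-SVP to M06-2X/6-31G(d)//B3LYP-D3(BJ)/def2-SVP the barrier, counted from the separated molecules, rises by 4.8 kcal/mol; both barriers are in electronic energy in the gas phase.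

The next two single points use one functional with two basis sets. The first of the pair brings a 20.5 kcal/mol barrier in electronic energy above the separated molecules at ωB97X-D/def2-SVP//B3LYP-D3(BJ)/def2-SVP in the gas phase. The whole reaction there comes to a -81.8 kcal/mol reaction energy in electronic energy between the separate, relaxed molecules of the two sides at ωB97X-D/def2-SVP//B3LYP-D3(BJ)/def2-SVP in the gas phase. From B3LYP-D3(BJ)/def2-SVP to ωB97X-D/def2-SVP//B3LYP-D3(BJ)/def2-SVP the barrier, counted from the separated molecules, rises by 5.1 kcal/mol; both barriers are in electronic energy in the gas phase. The second of the pair brings a 21.9 kcal/mol barrier in electronic energy above the separated molecules at ωB97X-D/6-311+G(d,p)//B3LYP-D3(BJ)/def2-SVP in the gas phase. For the ring as a whole, the calculation has a -75.5 kcal/mol reaction energy in electronic energy between the separate, relaxed molecules of the two sides at ωB97X-D/6-311+G(d,p)//B3LYP-D3(BJ)/def2-SVP in the gas phase. From B3LYP-D3(BJ)/def2-SVP to ωB97X-D/6-311+G(d,p)//B3LYP-D3(BJ)/def2-SVP the barrier, counted from the separated molecules, rises by 6.5 kcal/mol; both barriers are in electronic energy in the gas phase.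

One name remains. It brings a 22.6 kcal/mol barrier in electronic energy above the separated molecules at ωB97M-V/def2-TZVP//B3LYP-D3(BJ)/def2-SVP in the gas phase. The full change comes to a -73.9 kcal/mol reaction energy in electronic energy between the separate, relaxed molecules of the two sides at ωB97M-V/def2-TZVP//B3LYP-D3(BJ)/def2-SVP in the gas phase. From B3LYP-D3(BJ)/def2-SVP to ωB97M-V/def2-TZVP//B3LYP-D3(BJ)/def2-SVP the barrier, counted from the separated molecules, rises by 7.2 kcal/mol; both barriers are in electronic energy in the gas phase.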